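Here is the reaction I have to run in my head: `O[C:4]#[C:2]C[CH2:5][CH2:6][CH3:9]>>O[CH:4]=[C:2]1C[CH2:5]1.[CH2:9]=[CH2:6]`. The forecaster thought of it at once as a single event in which several bonds would shift together. It pictured a hydrogen that should go over from the methyl carbon to an alkyne carbon. The forecaster reasoned that a chain carbon would close onto the other alkyne carbon and that ethylene would leave.

Let me read the structures myself. The reactant is `[CH3:9][CH2:6][CH2:5]C[C:2]#[C:4]O`. The products are `O[CH:4]=[C:2]1C[CH2:5]1` and `[CH2:9]=[CH2:6]`. C4-H9 forms. C5-C2 forms. C9-H9 breaks. C5-C6 breaks. C6-C9 rises to a double bond. C4-C2 is a triple bond in the reactant and a double bond in the product. The reacting atoms are C4, C2, C5, C6, C9 and H9, so they form a ring of six atoms at the saddle point.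

Now the forecaster's case for the cost. The forecaster reasoned that the hydrogen comes from an unactivated methyl group, so the breaking bond should be strong and should give no help. It reasoned that the small ring closed by the new carbon-carbon bond would load the transition state with much of its angle cost. The forecaster thought that the alkyne would have to bend at both carbons to take up its new bonds. In the forecaster's view the hydroxyl group would push only weakly. From these costs the forecaster concluded that the barrier should be large.

Next, the forecaster's case for the look of the transition state. The forecaster assumed that the products would lie above the reactant. It reasoned that the transition state should therefore be late. The forecaster expected the hydrogen to be more than half handed over to C4, with C4-H9 stretched somewhat beyond its final length. It expected C5-C2 to be advanced but still long.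

That is the forecast. I commit to it and turn to the calculation.

The saddle point and the energies are the RGD1 data set's: electronic energies at B3LYP-D3/TZVP in the gas phase, each side as the set optimised it, each molecule on its own. The set assigned the saddle point to this reaction with a trained classifier and reports no path followed from it at a DFT level. Bond orders (Wiberg, IAO basis) and IAO charges are ours, at B3LYP-D3(BJ)/def2-SVP on the set's geometries.

I take the geometry of the six-atom ring before anything else. The saddle point shows C4-H9 at 1.22 Å and C5-C2 at 2.16 Å and C9-H9 at 1.50 Å and C5-C6 at 2.23 Å at the transition state. The bond orders of the two forming bonds come next: the bond order of C5-C2 at the transition state, 0.39, is smaller than that of C4-H9, 0.57. For the two breaking bonds, the bond order of C5-C6 at the transition state, 0.50, is larger than that of C9-H9, 0.33. The two bonds that only change their order are there as well, with a C6-C9 bond order of 1.44 at the transition state and a C4-C2 bond order of 2.12.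

How far has each forming bond come? On the hydrogen's new bond: C4-H9 has made 62% of its change in bond order. On the ring bond: C5-C2 has made 38% of its change in bond order. Over all four: the four forming and breaking bonds have made 54% of their change in bond order on average.

Now the energies. The calculation gives a barrier of 93.0 kcal/mol above the reactant. For the two sides it gives a reaction energy of 21.7 kcal/mol. For the way back it gives a 71.4 kcal/mol reverse barrier above the separate products.

I go through the items one by one. On the hydrogen's new bond: the blind forecast of 1.35 Å for C4-H9 at the transition state came out 0.13 Å too long, which counts as a hit. On the ring-closing bond: the forecast of 2.05 Å for C5-C2 came out 0.11 Å too short, which counts as a hit. On the position of the saddle point: the blind forecast that the transition state would be late does not hold: the saddle point is central. On the height: the blind forecast of 58.0 kcal/mol for the barrier came out 35.0 kcal/mol too low.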